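`C[C:7](O)=[O:1].O=[C:2](O)[OH:5]`

The bonds to be made and broken, C7-O5, C2-O1 and C2-O5, are those of the reaction `C[C:7](O)=[O:1].O=[C:2](O)[OH:5]>>C[C:7](O)([O:1][C:2](=O)O)[OH:5]`. What changes in this step is this: two carbon-oxygen bonds form, a carbon-oxygen bond breaks and a carbon-oxygen double bond becomes a single bond; the class of this step holds steps that start from two molecules, taken from a public data set and computed anew, that share one pattern of such changes with it. The class takes in which changing bonds share an atom and leaves out all else in a structure; in size the members go up to 10 non-hydrogen atoms.

One molecule, `C[C:7](O)=[O:1]`, is acetic acid: its carboxyl carbon C7 bears a methyl group, an unlabelled hydroxyl group and the doubly bound oxygen O1. The other, `O=[C:2](O)[OH:5]`, is carbonic acid: its central carbon C2 bears three oxygens, namely an unlabelled doubly bound oxygen, an unlabelled hydroxyl group and the hydroxyl oxygen O5, which carries its hydrogen on both sides of the drawing. The hydroxyl oxygen O5 is the atom passed between the two carbons: C2-O5 breaks and C7-O5 forms. The doubly bound oxygen O1 is the atom that comes to link them: C2-O1 forms, and C7-O1 drops to a single bond. At the saddle point the reacting atoms C7, O1, C2 and O5 form a ring of four atoms. New in the product `C[C:7](O)([O:1][C:2](=O)O)[OH:5]` is an oxygen bridge through O1 between the two carbons. C7 now bears four single bonds, to the methyl group, to two hydroxyl groups and to O1, while C2 bears O1, a hydroxyl group and a doubly bound oxygen.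

On geometries from B3LYP-D3(BJ)/def2-SVP throughout: electronic energies in the gas phase, with barriers from the separated molecules. At B3LYP-D3(BJ)/def2-SVP this step's barrier is 50.2 kcal/mol, at ωB97M-V/def2-TZVP 51.8 kcal/mol: a move by +1.6 kcal/mol. Over 102 steps of the class, computed alike, that change has a median of +2.9 kcal/mol; its middle eight tenths run from +1.4 kcal/mol to +4.6 kcal/mol: this step lies inside that span. For a next step of this class computed alike, add the class's median to its barrier at B3LYP-D3(BJ)/def2-SVP and allow 1.7 kcal/mol either way for the barrier at ωB97M-V/def2-TZVP: it held in eight of ten or more of these steps. Taken as it is, this step's barrier at B3LYP-D3(BJ)/def2-SVP misses the one at ωB97M-V/def2-TZVP by 1.6 kcal/mol; with the median added the sum reads 53.1 kcal/mol and misses by 1.3 kcal/mol: within the allowance. This step belongs to the 102 steps counted.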